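Groups at the reacting atoms, as drawn in `[CH:3]#[N+:9][NH-:1].C[C:2](C)=[CH:7]C=O>>C[C:2]1(C)[CH:3]=[N:9][NH:1][C@H:7]1C=O`: two methyl groups on C2, one hydrogen and an aldehyde group on C7, one hydrogen on C3, one hydrogen on N1.

As drawn, from left to right, this step is a 1,3-dipolar cycloaddition of a nitrile imine to an alkene.

Left side, two molecules. The nitrile imine `[CH:3]#[N+:9][NH-:1]` is a chain of three heavy atoms, C3, N9 and N1, with a formal positive charge on N9 and a formal negative charge on N1. The alkene `C[C:2](C)=[CH:7]C=O` has its carbon-carbon double bond between C2 and C7. Right side, one molecule: `C[C:2]1(C)[CH:3]=[N:9][NH:1][C@H:7]1C=O`, a neutral ring of five atoms with its two nitrogens side by side. New on the product side are C3-C2 and N1-C7. C2-C7 drops to a single bond. C3-N9 is triple on the left and double on the right. Both formal charges are gone. C7 is a stereocentre in the product, drawn with one configuration.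

All energies are electronic energies in the gas phase; one set of geometries, optimised at B3LYP-D3(BJ)/def2-SVP, serves both levels; each reaction energy is taken between the separate, relaxed molecules of the two sides.

At B3LYP-D3(BJ)/def2-SVP this step's reaction energy is -55.4 kcal/mol; at B3LYP-D3(BJ)/def2-TZVP it is -50.2 kcal/mol; the shift is +5.2 kcal/mol.

Among the 323 steps counted for this class, shifts run from +5.8 kcal/mol to +9.1 kcal/mol in eight cases of ten, with a median of +6.8 kcal/mol; this step is among those counted and lies under that span.

For a further step of this class, the estimate of the reaction energy at B3LYP-D3(BJ)/def2-TZVP is the value at B3LYP-D3(BJ)/def2-SVP plus 6.8 kcal/mol; 2.3 kcal/mol is the margin, that span's farthest reach from its median; that margin is on the change of level alone.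

On this step: -55.4 kcal/mol plus 6.8 kcal/mol gives -48.6 kcal/mol, where B3LYP-D3(BJ)/def2-TZVP gives -50.2 kcal/mol, a gap of 1.6 kcal/mol, inside the margin; a step beyond the span's end nearer the median can still lie inside the margin, which is the span's longer side. With the geometries unchanged, a better level, ωB97M-V/def2-TZVP, gives this step a reaction energy of -63.4 kcal/mol.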